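`OC[C:9](CCCC/[CH:5]=[CH:7]/[CH:6]=[CH2:3])=[CH2:1]`

The bonds to be made are C3-C1 and C5-C9, in `OC[C:9](CCCC/[CH:5]=[CH:7]/[CH:6]=[CH2:3])=[CH2:1]>>OC[C@:9]12CCCC[C@H:5]1[CH:7]=[CH:6][CH2:3][CH2:1]2`. No pair of atoms comes apart: C1-C9 drops to a single bond, C3-C6 drops to a single bond, C7-C5 drops to a single bond, and C6-C7 rises to a double bond.

What links the reacting atoms in the drawn structures? The reactant `[CH2:3]=[CH:6]/[CH:7]=[CH:5]/CCCC[C:9](=[CH2:1])CO` carries a chain of four methylene groups between C5 and C9, and C9 also bears the hydroxymethyl group. The product `OC[C@@:9]12[CH2:1][CH2:3][CH:6]=[CH:7][C@@H:5]1CCCC2` has two six-membered rings sharing the new bond C5-C9: one closes through that chain, the other through C1, C3, C6 and C7.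

As drawn, from left to right, this step is an intramolecular Diels-Alder reaction.

Where do the geometries come from? The saddle point and the minima on both sides were optimised at B3LYP-D3(BJ)/def2-SVP in the gas phase, and the ring fusion at that saddle point is cis. Every other level in this text is a single point on those geometries.

What does each of the other levels do to the barrier? The setting, unless another is named: electronic energy, B3LYP-D3(BJ)/def2-SVP, the gas phase, with a barrier measured from the reactant at its lowest located minimum.

One level keeps the functional of the geometry's own level and changes the basis set. Going from B3LYP-D3(BJ)/def2-SVP to B3LYP-D3(BJ)/6-31G(d)//B3LYP-D3(BJ)/def2-SVP, in electronic energy in the gas phase, moves the barrier, counted from the reactant at its lowest located minimum, by 0.1 kcal/mol: the two values count as about the same.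

The next level keeps that basis set and leaves the dispersion term off. Going from B3LYP-D3(BJ)/def2-SVP to B3LYP/6-31G(d)//B3LYP-D3(BJ)/def2-SVP, in electronic energy in the gas phase, raises the barrier, counted from the reactant at its lowest located minimum, by 9.0 kcal/mol.

Then the basis set of the geometry's own level returns under another functional. Going from B3LYP-D3(BJ)/def2-SVP to PBE0-D3(BJ)/def2-SVP//B3LYP-D3(BJ)/def2-SVP, in electronic energy in the gas phase, lowers the barrier, counted from the reactant at its lowest located minimum, by 1.7 kcal/mol.

The remaining level changes functional and basis set alike. Going from B3LYP-D3(BJ)/def2-SVP to M06-2X/def2-TZVP//B3LYP-D3(BJ)/def2-SVP, in electronic energy in the gas phase, raises the barrier, counted from the reactant at its lowest located minimum, by 5.5 kcal/mol.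

How high is the barrier itself at each level? The calculation places the step at a barrier of 26.6 kcal/mol in electronic energy above the reactant at its lowest located minimum at B3LYP-D3(BJ)/def2-SVP in the gas phase. In the order of the shifts, the saddle point then carries a barrier of 26.5 kcal/mol in electronic energy above the reactant at its lowest located minimum at B3LYP-D3(BJ)/6-31G(d)//B3LYP-D3(BJ)/def2-SVP in the gas phase. The next single point gives a barrier of 35.6 kcal/mol in electronic energy above the reactant at its lowest located minimum at B3LYP/6-31G(d)//B3LYP-D3(BJ)/def2-SVP in the gas phase. With the other functional on the original basis set, the step has a barrier of 24.9 kcal/mol in electronic energy above the reactant at its lowest located minimum at PBE0-D3(BJ)/def2-SVP//B3LYP-D3(BJ)/def2-SVP in the gas phase. The remaining level assigns it a barrier of 32.1 kcal/mol in electronic energy above the reactant at its lowest located minimum at M06-2X/def2-TZVP//B3LYP-D3(BJ)/def2-SVP in the gas phase.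

What remains is the energy between the two ends of the step, taken level by level in the same order. The calculation has a reaction energy that comes to -38.9 kcal/mol in electronic energy between the reactant and the product, each at its lowest located minimum at B3LYP-D3(BJ)/def2-SVP in the gas phase. Next stands a reaction energy that comes to -38.3 kcal/mol in electronic energy between the reactant and the product, each at its lowest located minimum at B3LYP-D3(BJ)/6-31G(d)//B3LYP-D3(BJ)/def2-SVP in the gas phase. The following single point yields a reaction energy that comes to -29.5 kcal/mol in electronic energy between the reactant and the product, each at its lowest located minimum at B3LYP/6-31G(d)//B3LYP-D3(BJ)/def2-SVP in the gas phase. After it comes a reaction energy that comes to -49.2 kcal/mol in electronic energy between the reactant and the product, each at its lowest located minimum at PBE0-D3(BJ)/def2-SVP//B3LYP-D3(BJ)/def2-SVP in the gas phase. The list closes with a reaction energy that comes to -38.5 kcal/mol in electronic energy between the reactant and the product, each at its lowest located minimum at M06-2X/def2-TZVP//B3LYP-D3(BJ)/def2-SVP in the gas phase.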